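I start with the drawing. `CCC[C:8]([CH:6]=[CH2:2])=[CH2:4].NC(=O)[CH:9]=[CH2:7]>>CCC[C:8]1=[CH:6][CH2:2][CH2:7][C@@H:9](C(N)=O)[CH2:4]1` The propyl chain sits on C8, next to the methylene end C4. C6 carries one hydrogen, and C2 is the other methylene end. In the second molecule the carbamoyl group sits on C9, and C7 is a methylene end. As drawn, from left to right, this step is a Diels-Alder reaction.

Now I read the bonds. C2-C7 forms. C4-C9 forms. C6-C8 rises to a double bond. C2-C6 drops to a single bond. C8-C4 drops to a single bond. C7-C9 drops to a single bond. The product holds a six-membered ring, with the carbamoyl group on C9 and the propyl chain on C8.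

The saddle point and the minima on both sides were optimised at B3LYP-D3(BJ)/def2-SVP, and every other level here is a single point on those geometries. At the saddle point the reacting atoms form a ring of six atoms, and the shape is exo. My questions are plain. How high is the barrier? How much does that number differ from level to level? And what is the reaction energy at each level?

Unless something else is named, an energy here is an electronic energy at B3LYP-D3(BJ)/def2-SVP in the gas phase and a barrier is counted from the separated molecules. I begin with the geometry's own level. The calculation gives a barrier that comes to 10.8 kcal/mol above the separated molecules, in electronic energy at B3LYP-D3(BJ)/def2-SVP in the gas phase. Beside it stands a reaction energy that comes to -47.9 kcal/mol between the separate, relaxed molecules of the two sides, in electronic energy at B3LYP-D3(BJ)/def2-SVP in the gas phase.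

I take B3LYP/def2-SVP next. Here I get a barrier that comes to 19.2 kcal/mol above the separated molecules, in electronic energy at B3LYP/def2-SVP//B3LYP-D3(BJ)/def2-SVP in the gas phase. With it comes a reaction energy that comes to -39.6 kcal/mol between the separate, relaxed molecules of the two sides, in electronic energy at B3LYP/def2-SVP//B3LYP-D3(BJ)/def2-SVP in the gas phase. From B3LYP-D3(BJ)/def2-SVP to B3LYP/def2-SVP//B3LYP-D3(BJ)/def2-SVP the barrier, counted from the separated molecules, rises by 8.4 kcal/mol; both barriers are in electronic energy in the gas phase.

Now the other basis set, B3LYP-D3(BJ)/6-31G(d). I write down a barrier that comes to 10.3 kcal/mol above the separated molecules, in electronic energy at B3LYP-D3(BJ)/6-31G(d)//B3LYP-D3(BJ)/def2-SVP in the gas phase. Then I add a reaction energy that comes to -47.9 kcal/mol between the separate, relaxed molecules of the two sides, in electronic energy at B3LYP-D3(BJ)/6-31G(d)//B3LYP-D3(BJ)/def2-SVP in the gas phase. From B3LYP-D3(BJ)/def2-SVP to B3LYP-D3(BJ)/6-31G(d)//B3LYP-D3(BJ)/def2-SVP the barrier, counted from the separated molecules, moves by 0.5 kcal/mol: the two values count as about the same; both barriers are in electronic energy in the gas phase.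

On to M06-2X/6-311+G(d,p). I note a barrier that comes to 15.0 kcal/mol above the separated molecules, in electronic energy at M06-2X/6-311+G(d,p)//B3LYP-D3(BJ)/def2-SVP in the gas phase. Its partner is a reaction energy that comes to -48.0 kcal/mol between the separate, relaxed molecules of the two sides, in electronic energy at M06-2X/6-311+G(d,p)//B3LYP-D3(BJ)/def2-SVP in the gas phase. From B3LYP-D3(BJ)/def2-SVP to M06-2X/6-311+G(d,p)//B3LYP-D3(BJ)/def2-SVP the barrier, counted from the separated molecules, rises by 4.2 kcal/mol; both barriers are in electronic energy in the gas phase.

Then M06-2X/6-31G(d). This time I have a barrier that comes to 13.1 kcal/mol above the separated molecules, in electronic energy at M06-2X/6-31G(d)//B3LYP-D3(BJ)/def2-SVP in the gas phase. Next to it goes a reaction energy that comes to -53.0 kcal/mol between the separate, relaxed molecules of the two sides, in electronic energy at M06-2X/6-31G(d)//B3LYP-D3(BJ)/def2-SVP in the gas phase. From B3LYP-D3(BJ)/def2-SVP to M06-2X/6-31G(d)//B3LYP-D3(BJ)/def2-SVP the barrier, counted from the separated molecules, rises by 2.3 kcal/mol; both barriers are in electronic energy in the gas phase.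

One level remains, PBE0-D3(BJ)/def2-SVP. It gives a barrier that comes to 8.7 kcal/mol above the separated molecules, in electronic energy at PBE0-D3(BJ)/def2-SVP//B3LYP-D3(BJ)/def2-SVP in the gas phase. I pair that with a reaction energy that comes to -58.5 kcal/mol between the separate, relaxed molecules of the two sides, in electronic energy at PBE0-D3(BJ)/def2-SVP//B3LYP-D3(BJ)/def2-SVP in the gas phase. From B3LYP-D3(BJ)/def2-SVP to PBE0-D3(BJ)/def2-SVP//B3LYP-D3(BJ)/def2-SVP the barrier, counted from the separated molecules, falls by 2.1 kcal/mol; both barriers are in electronic energy in the gas phase.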